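What can be read off before any number? One reaction is `COC(=O)C[N+:9](=[CH2:6])[O-:5].COC(=O)[CH:4]=[CH2:3]>>COC(=O)C[N:9]1[CH2:6][CH2:3][C@H:4](C(=O)OC)[O:5]1`; the other is `COC(=O)C[N+:9](=[CH2:6])[O-:5].C1CC1[CH:4]=[CH2:3]>>COC(=O)C[N:9]1[CH2:6][CH2:3][C@@H:4](C2CC2)[O:5]1`. Both start from the same nitrone, `[CH2:6]=[N+:9]([O-:5])CC(=O)OC`, and a chain ending in an ester group sits on N9. Two bonds form, C6-C3 and O5-C4, and a ring of five atoms closes. The one change sits on C4, an atom of the new O5-C4 bond. On that carbon `[CH2:3]=[CH:4]C(=O)OC` carries a methoxycarbonyl group and `[CH2:3]=[CH:4]C1CC1` carries a cyclopropyl group. C3, the neighbouring alkene carbon, bears neither group.

What should such a change do? The forecaster reasoned that the filled orbital of the nitrone would interact most strongly with the empty orbital of the alkene. It reasoned that a lower empty orbital would give a lower barrier. The forecaster expected the ester group to lower that orbital strongly. It expected the cyclopropyl group to raise that orbital. The forecaster concluded that the methoxycarbonyl member would have the lower barrier, and it guessed a definite gap between the two.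

What follows is electronic energy at ωB97M-V/def2-TZVP on geometries from B3LYP-D3(BJ)/def2-SVP in the gas phase, with each barrier counted from the separated molecules, wherever nothing else is named. The members are compared by their endo transition states, and the exo ones are left out. On the direction, the blind forecast that the methoxycarbonyl member would have the lower barrier holds: the barrier in electronic energy above the separated molecules at ωB97M-V/def2-TZVP//B3LYP-D3(BJ)/def2-SVP in the gas phase for the methoxycarbonyl member, 4.7 kcal/mol, is lower than that for the cyclopropyl member, 12.1 kcal/mol. The barrier in electronic energy above the separated molecules at ωB97M-V/def2-TZVP//B3LYP-D3(BJ)/def2-SVP in the gas phase of the methoxycarbonyl member lies 7.4 kcal/mol below that of the cyclopropyl member. The blind forecast of 3.0 kcal/mol for the gap by which the methoxycarbonyl member would lie below the other, both barriers taken in electronic energy above the separated molecules at ωB97M-V/def2-TZVP//B3LYP-D3(BJ)/def2-SVP in the gas phase, came out 4.4 kcal/mol too small.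

Two things need checking now: how long each new bond is, and how far each has come. Start at the carbon that bears the group. How long is O5-C4 at each transition state? O5-C4 at the transition state of the methoxycarbonyl member, 2.28 Å, is longer than that bond at the transition state of the cyclopropyl member, 2.23 Å. A length needs a second measure beside it. The bond orders are of Wiberg's kind, in the IAO basis, at B3LYP-D3(BJ)/def2-SVP. How far has this bond come in each member? The share of its change in bond order that O5-C4 has made at the transition state of the cyclopropyl member, 31%, and that at the transition state of the methoxycarbonyl member, 26%, are about the same.

What of C6-C3, the new bond at the carbon next to C4? C6-C3 at the transition state of the cyclopropyl member, 2.13 Å, is longer than that bond at the transition state of the methoxycarbonyl member, 2.03 Å. And its share of the change in bond order? The share of its change in bond order that C6-C3 has made at the transition state of the cyclopropyl member, 42%, is smaller than that at the transition state of the methoxycarbonyl member, 48%. Inside the methoxycarbonyl member the two bonds can be set side by side: at the transition state of the methoxycarbonyl member, C6-C3 is further along than O5-C4.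

Where on the path do the saddle points lie? The transition state is early in both members. A sceptic will want a second pair of barriers as well. The calculation supplies one: the barrier in electronic energy above the separated molecules at B3LYP-D3(BJ)/def2-SVP in the gas phase for the cyclopropyl member, 5.3 kcal/mol, is higher than that for the methoxycarbonyl member, -3.3 kcal/mol. Where does the step end? The reaction energy in electronic energy between the separate, relaxed molecules of the two sides at ωB97M-V/def2-TZVP//B3LYP-D3(BJ)/def2-SVP in the gas phase for the methoxycarbonyl member, -35.5 kcal/mol, is higher than that for the cyclopropyl member, -38.1 kcal/mol.

Does the C6-C3 distance at the transition state go along with the barrier here?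

In this pair the lower barrier in electronic energy above the separated molecules at ωB97M-V/def2-TZVP//B3LYP-D3(BJ)/def2-SVP in the gas phase goes with the shorter C6-C3 distance at the transition state.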